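`C[C:6](C)=[N:9][C@@H:3](C)[N:5](C)N`

Begin with the ring that C3, N5, C6 and N9 form at the saddle point of this step, a ring of four atoms, and keep the drawing in front of you: `C[C:6](C)=[N:9][C@@H:3](C)[N:5](C)N>>C[C:6](C)(/[N:9]=[CH:3]/C)[N:5](C)N`. In this step a carbon-nitrogen bond forms, a carbon-nitrogen bond breaks, a carbon-nitrogen single bond becomes a double bond and a carbon-nitrogen double bond becomes a single bond; the steps of its class, steps that start from one molecule, taken from a public data set and computed anew, all share this pattern of bonds between the same elements. The class takes in which changing bonds share an atom and leaves out all else in a structure; in size the members go up to 10 non-hydrogen atoms.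

What do you have at the start? One open-chain molecule. C6 carries two methyl groups and a double bond to N9. N9 has a single bond to C3, and C3 is a stereocentre: it bears a hydrogen, a methyl group, N9 and N5. N5 in turn carries a methyl group and an amino group, and as drawn it has no bond to C6. Which bonds change, then? N5 is the atom that changes partner: C3-N5 breaks and N5-C6 forms. N9 stands between the same two carbons: C6-N9 drops to a single bond and C3-N9 rises to a double bond. What is new in the product, `C/[CH:3]=[N:9]/[C:6](C)(C)[N:5](C)N`? C3 now bears a hydrogen, a methyl group and the double bond to N9, and the stereocentre of the reactant is gone. C6 bears its two methyl groups and two nitrogens, N9 and N5, each by a single bond.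

In this class one molecule passes through the saddle point; its barriers here are measured from the minimum at the reactant end of the path, at B3LYP-D3(BJ)/def2-SVP, gas phase, on that level's own geometries and harmonic frequencies. No vibration is ever at rest; what all of them keep at absolute zero is the zero-point energy, and its change enters the barrier. This step's barrier goes from 56.4 kcal/mol in electronic energy to 54.8 kcal/mol with zero-point energy: by -1.6 kcal/mol. 99 steps counted for the class: a median correction of -1.6 kcal/mol, four in five between -2.5 kcal/mol and -0.8 kcal/mol; this step's correction lies inside that range. A margin of 0.9 kcal/mol around the electronic barrier less 1.6 kcal/mol took in at least four in five of these steps: keep it for a further step. On this step the rule predicts 54.8 kcal/mol, the calculation finds 54.8 kcal/mol, 0.0 kcal/mol away, inside the margin.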